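Which bonds have to be made and broken in `C[S@@:4](=[O:3])[CH2:6][CH:7]1CCCC1>>C[S:4][OH:3].C1CC[C:7](=[CH2:6])C1`? H7-O3 has to form, H7-C7 and C6-S4 have to break, and C7-C6 rises to a double bond. As drawn, from left to right, this step is a sulfoxide syn elimination.

Look with me at the reactant, `C[S@@:4](=[O:3])[CH2:6][CH:7]1CCCC1`. What do you find at its centre? You find a sulfur, S4, and as drawn it carries three groups: a methyl group, the oxygen O3 through a double bond, and the methylene carbon C6. The drawing also fixes the configuration at S4. Neither the reactant nor the products carry a formal charge as drawn.

What lies at the other end of the molecule? The reactant holds a saturated carbocycle of five carbons. C6 is joined to C7, one of the ring carbons, and C6 also bears two hydrogens. What else does C7 carry? It has two ring neighbours and a single hydrogen, H7, so there is just one hydrogen on that carbon to give up.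

Now trace the atoms that take part, and do it with your finger on the drawing: O3 stands on S4, S4 on C6, C6 on C7, and C7 on H7. The methyl group on S4 and the remaining ring carbons are bystanders.

What comes out? You get two molecules. In `C[S:4][OH:3]`, S4 bears the methyl group and a single bond to O3, and O3 now bears the former H7. In `[CH2:6]=[C:7]1CCCC1`, the ring is intact, and C6 is a terminal methylene group on C7.

Barriers from the reactant at its lowest located minimum, in electronic energy, in the gas phase, on geometries optimised at B3LYP-D3(BJ)/def2-SVP. Between B3LYP/def2-SVP and B3LYP-D3(BJ)/def2-SVP this step's barrier moves by -0.3 kcal/mol: from 24.3 kcal/mol to 24.0 kcal/mol. The class's own record, 48 steps computed alike: a median move of +0.7 kcal/mol, eight of ten from -0.3 kcal/mol to +1.4 kcal/mol: this step lies at the lower edge of that span. The barrier at B3LYP/def2-SVP with the class's median added came within 1.0 kcal/mol of the barrier at B3LYP-D3(BJ)/def2-SVP in eight of ten or more of these steps: allow for as much on a next step of the class. On this step itself 24.3 kcal/mol with the median added gives 25.0 kcal/mol, 1.0 kcal/mol from the 24.0 kcal/mol at B3LYP-D3(BJ)/def2-SVP: within that allowance; without the median added the miss is 0.3 kcal/mol; this step is one of the 48 steps counted. On the same geometries the more reliable ωB97M-V/def2-TZVP gives this step a barrier of 37.4 kcal/mol.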